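Look at the groups around the reacting atoms in `CC(=O)O/[C:7]([CH:3]=[CH2:1])=[CH:2]/[C:9](C)=[C:6]=O>>CC(=O)O[C:7]1=[CH:3][CH2:1][C:6](=O)[C:9](C)=[CH:2]1`. C6 is a ketene carbon, doubly bonded to its oxygen and to C9, and C9 carries a methyl group. C1 is the methylene end of a vinyl group, and that vinyl group is attached to C7 through C3. C7 also bears the acetoxy group, and C2, the carbon joining C7 to C9, bears one hydrogen. The step drawn here, read from left to right, is a six-electron ring closure of a dienylketene to a cyclohexa-2,4-dienone. What links the two ends? You can trace a chain of six carbons, C6, C9, C2, C7, C3 and C1, so the ketene carbon and the methylene carbon are its termini. Which bond is new? C6-C1 forms and closes a six-membered ring. And the double bonds? C6-C9 drops to a single bond, C2-C7 drops to a single bond and C3-C1 drops to a single bond, while C9-C2 rises to a double bond and C7-C3 rises to a double bond. What do the two termini bear now? C6 is a ring ketone carbon, and C1 is a ring methylene carbon. Gas phase, electronic energies, barriers from the reactant at its lowest located minimum; the geometries come from B3LYP-D3(BJ)/def2-SVP. From B3LYP/def2-SVP to B3LYP-D3(BJ)/def2-SVP this step's barrier goes from 11.0 kcal/mol to 10.0 kcal/mol: by -1.0 kcal/mol. Its class, 115 steps computed alike, has a median of -2.0 kcal/mol for that change, with eight of ten from -3.6 kcal/mol to -1.0 kcal/mol: this step lies at the upper edge of that span. The barrier at B3LYP-D3(BJ)/def2-SVP of a next step computed alike is estimated by its barrier at B3LYP/def2-SVP with the class's median added, give or take 1.6 kcal/mol: of the steps counted, eight of ten or more bear that out. Taken as it is, this step's barrier at B3LYP/def2-SVP misses the one at B3LYP-D3(BJ)/def2-SVP by 1.0 kcal/mol; with the median added it reads 9.0 kcal/mol and misses by 1.0 kcal/mol: within the allowance. The 115 steps counted include this step.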